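`Cl[C:6]1=[CH:9]C[CH:8]=[CH:3]1.O=[N+]([O-])[C:1]#[C:2]C(F)(F)F>>O=[N+]([O-])[C:1]1=[C:2](C(F)(F)F)[C@H:8]2C[C@@H:9]1[C:6](Cl)=[CH:3]2`

`N#C[C:6]1=[CH:9]C[CH:8]=[CH:3]1.O=[N+]([O-])[C:1]#[C:2]C(F)(F)F>>N#C[C:6]1=[CH:3][C@@H:8]2C[C@H:9]1[C:1]([N+](=O)[O-])=[C:2]2C(F)(F)F`

Taken from left to right as drawn, each of the two reactions is a Diels-Alder reaction with an alkyne as the dienophile.

The chloro member and the cyano member differ at one position: C6 carries a chlorine atom in the chloro member and a cyano group in the cyano member. In each reaction the left-hand side holds two molecules. One is a substituted cyclopentadiene, a five-membered carbon ring with the double bonds C9-C6 and C3-C8, joined through the single bond C6-C3, and with a methylene carbon linking C9 to C8. The other is the alkyne common to both members, with a triple bond C1-C2, a nitro group on C1 and a trifluoromethyl group on C2. The right-hand side of each reaction is one bicyclic molecule, whose six-membered ring runs through C9, C1, C2, C8, C3 and C6, with the methylene carbon bridging C9 and C8. Two bonds are new there: C9-C1 and C8-C2. No bond is gone outright: C9-C6 and C3-C8 each drops to a single bond, C6-C3 rises to a double bond, and C1-C2 stands as a double bond. On the left-hand side the changed group sits on C6, an atom whose own ring bonds change, and C6 is bonded to C9, one end of the diene. On the right-hand side the group sits on C6 as a doubly bonded carbon next to the bridgehead C9, which holds the new bond C9-C1. C3 lies between C6 and C8, the carbon of the other new bond.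

Gas phase and electronic energy are common to the four reaction energies; lower means more negative or less positive, and a lower member is named only where the two differ by more than 1.0 kcal/mol; right-hand side less left-hand side, taken between the separate, relaxed molecules of the two sides: that is either member's reaction energy; reactants and products keep the structures optimised at B3LYP-D3(BJ)/def2-SVP, at whichever level their energy is computed.

The chloro member has a reaction energy of -53.8 kcal/mol at M06-2X/def2-TZVP, the cyano member one of -52.7 kcal/mol, so that the chloro member lies 1.1 kcal/mol lower.

Taken at ωB97M-V/def2-TZVP, the reaction energy is -57.6 kcal/mol in the chloro member's case and -56.5 kcal/mol in the cyano member's; the two differ by 1.1 kcal/mol, with the chloro member the lower.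

Run the cyano member's reaction forwards and the chloro member's backwards, on paper: the energy of that exchange is the cyano member's reaction energy less the chloro member's.

Putting ωB97M-V/def2-TZVP in place of M06-2X/def2-TZVP shifts the chloro member's reaction energy by -3.8 kcal/mol and the cyano member's by -3.8 kcal/mol: the difference stays at +1.1 kcal/mol, the same to the tenth.

The count for this class covers 112 pairs built from 157 reactions: one reaction energy shifts by 3.9 kcal/mol and a pair's difference by 0.2 kcal/mol (median sizes); in eight pairs out of ten the difference changes by 0.5 kcal/mol at most; ranking is possible at M06-2X/def2-TZVP for 89 pairs: at ωB97M-V/def2-TZVP the ranking comes out the same in 83, opposite in none, too close to call in 6; this pair was itself counted for the class.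

If a further pair from the class is to be judged, estimate the difference at ωB97M-V/def2-TZVP by the one at M06-2X/def2-TZVP; eight times out of ten the two lie within 0.5 kcal/mol; the lower member stays the lower in 83 of 89 pairs that can be ranked; one reaction energy alone shifts by 3.9 kcal/mol in the median, at least double the 0.2 kcal/mol of a difference; whether either level is right in itself, these counts do not say.

In this pair the difference is the same to the tenth at both settings, within the rule's 0.5 kcal/mol; the chloro member stays the lower member, at M06-2X/def2-TZVP and at ωB97M-V/def2-TZVP.

How often such an estimate holds was counted on some computed cases of the class; for further cases it may hold less often.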